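In the reactant `C[C:8](C)([CH:7]=O)[CH2:4][C:3]#N` the quaternary carbon C8 bears two methyl groups, the formyl carbon C7 and the methylene carbon C4. C4 in turn carries the cyano carbon C3. The aldehyde group and the nitrile group are thus held apart by two saturated carbons, C8 and C4.

The products are `C[C:8](C)=[CH2:4]` and `N#[C:3][CH:7]=O`. Reading one side against the other gives the bookkeeping of the step. C8-C7 breaks, and the formyl group leaves the quaternary centre. C4-C3 breaks, and the cyano group leaves the methylene carbon. C7-C3 forms, joining the two departing groups into the second product. C8-C4 rises to a double bond, which leaves the alkene with its two methyl groups on C8. At the saddle point the reacting atoms C8, C7, C3 and C4 form a ring of four atoms. The saddle point and the minima on both sides of it were optimised at B3LYP-D3(BJ)/def2-SVP, and every other level treated below is a single point on those geometries.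

Two carbon-carbon single bonds are given up in this step and one is made. How high is the barrier for such an exchange at the geometry's own level? What do the other levels give for the same saddle point? A convention comes before any energy: barriers are counted from the minimum at the reactant end of the path; unless something else is named they are given in electronic energy, in the gas phase, at B3LYP-D3(BJ)/def2-SVP.

As for the height of the step, on the geometries optimised at B3LYP-D3(BJ)/def2-SVP, the saddle point's and those of the minima on both sides, the barrier in electronic energy above the minimum at the reactant end of the path in the gas phase comes to 83.4 kcal/mol at B3LYP-D3(BJ)/def2-SVP, 87.2 kcal/mol at M06-2X/def2-TZVP and 87.4 kcal/mol at ωB97M-V/def2-TZVP.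

The reaction energies are a separate matter. For the fragmentation into alkene and formyl cyanide the geometry's own level yields a reaction energy of 27.6 kcal/mol in electronic energy between the minima at the two ends of the path at B3LYP-D3(BJ)/def2-SVP in the gas phase. The next level returns a reaction energy of 30.0 kcal/mol in electronic energy between the minima at the two ends of the path at M06-2X/def2-TZVP//B3LYP-D3(BJ)/def2-SVP in the gas phase. The remaining level has a reaction energy of 30.3 kcal/mol in electronic energy between the minima at the two ends of the path at ωB97M-V/def2-TZVP//B3LYP-D3(BJ)/def2-SVP in the gas phase.

What remains is the difference in the barrier between each single-point level and the level of the geometries. Set against B3LYP-D3(BJ)/def2-SVP, M06-2X/def2-TZVP//B3LYP-D3(BJ)/def2-SVP raises the barrier, counted from the minimum at the reactant end of the path, by 3.8 kcal/mol, both in electronic energy in the gas phase. Set against B3LYP-D3(BJ)/def2-SVP, ωB97M-V/def2-TZVP//B3LYP-D3(BJ)/def2-SVP raises the barrier, counted from the minimum at the reactant end of the path, by 4.0 kcal/mol, both in electronic energy in the gas phase.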